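The ring in which the bonds change at the transition state holds six atoms in the step `Cl[C:3]1=[CH:7]C[CH:4]=[CH:9]1.Clc1ccccc1[CH:2]=[O:1]>>Clc1ccccc1[C@H:2]1[C@@H:7]2C[C@@H:4]([CH:9]=[C:3]2Cl)[O:1]1`: C7, C3, C9 and C4 of the diene `Cl[C:3]1=[CH:7]C[CH:4]=[CH:9]1`, and C2 and O1 of the aldehyde `[O:1]=[CH:2]c1ccccc1Cl`. The step drawn here, read from left to right, is a hetero-Diels-Alder reaction of a diene with a heterodienophile. The transition state in the calculation is endo. Two bonds form, C7-C2 and C4-O1, and these join the two molecules. C3-C9 rises to a double bond. C7-C3 drops to a single bond, C9-C4 drops to a single bond, and C2-O1 drops to a single bond. The chlorine stays on C3, the chlorinated benzene ring stays on C2, and the methylene carbon stays bonded to C7 and C4, as the product `ClC1=C[C@@H]2C[C@H]1[C@H](c1ccccc1Cl)O2` shows.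

How high is this saddle point? And how many answers does the single word barrier carry once the kind of energy is allowed to change? Before any energy, the frame: the setting, unless another is named: electronic energy, ωB97M-V/def2-TZVP//B3LYP-D3(BJ)/def2-SVP, the gas phase, with a barrier measured from the separated molecules. On that footing the step has a barrier that comes to 15.7 kcal/mol in electronic energy above the separated molecules at ωB97M-V/def2-TZVP//B3LYP-D3(BJ)/def2-SVP in the gas phase.

Now the kinds of energy, taken in turn. With zero-point energy included, the same saddle point has a barrier that comes to 17.6 kcal/mol in electronic energy with zero-point energy above the separated molecules at ωB97M-V/def2-TZVP//B3LYP-D3(BJ)/def2-SVP in the gas phase. Enthalpy brings a barrier that comes to 16.9 kcal/mol in enthalpy above the separated molecules at ωB97M-V/def2-TZVP//B3LYP-D3(BJ)/def2-SVP in the gas phase. The harmonic free energy stands as a barrier that comes to 31.5 kcal/mol in free energy (harmonic, 1 atm) above the separated molecules at ωB97M-V/def2-TZVP//B3LYP-D3(BJ)/def2-SVP in the gas phase.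

The treatment of low modes after Grimme places each vibration's entropy between that of a harmonic oscillator and that of a free rotor, the softer the vibration, the closer to the rotor, while zero-point energy and enthalpy stay harmonic. Treated that way, the saddle point shows a barrier that comes to 32.3 kcal/mol in free energy (low modes after Grimme, 1 atm) above the separated molecules at ωB97M-V/def2-TZVP//B3LYP-D3(BJ)/def2-SVP in the gas phase.

One term is still open: what does the standard state do to these free energies? With it changed, the harmonic treatment arrives at a barrier that comes to 29.6 kcal/mol in free energy (harmonic, 1 M) above the separated molecules at ωB97M-V/def2-TZVP//B3LYP-D3(BJ)/def2-SVP in the gas phase. The low modes after Grimme, in that same standard state, arrive at a barrier that comes to 30.4 kcal/mol in free energy (low modes after Grimme, 1 M) above the separated molecules at ωB97M-V/def2-TZVP//B3LYP-D3(BJ)/def2-SVP in the gas phase.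

And where does the step lead? The step closes with a reaction energy that comes to -6.1 kcal/mol in electronic energy between the minima at the two ends of the path at ωB97M-V/def2-TZVP//B3LYP-D3(BJ)/def2-SVP in the gas phase. The path shows a reaction energy that comes to -0.7 kcal/mol in electronic energy between the minima at the two ends of the path at B3LYP-D3(BJ)/def2-SVP in the gas phase.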